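`C/[CH:7]=[C:6](N)/[CH:2]=[C:8](/C)N`

Two new bonds have to be made here, C6-C8 and C2-C7, and no bond is broken outright. The starting material is `C/[CH:7]=[C:6](N)/[CH:2]=[C:8](/C)N`, an open chain of two double bonds joined through the C6-C2 single bond, with an amino group on C6 and an amino group and a methyl group on C8. C7 carries a methyl group and a hydrogen. With its labels the chain is `C/[CH:7]=[C:6](N)/[CH:2]=[C:8](/C)N`.

Follow the connections. C6 is already bonded to C7 and to C2. C2 is already bonded to C8. When C2-C7 forms, the atoms C2, C6 and C7 make a three-membered ring. When C6-C8 forms, the atoms C6, C2 and C8 make a second three-membered ring, and the two rings share the C6-C2 edge. The product `C[CH:7]1[CH:2]2[C:8](C)(N)[C:6]12N` is therefore a bicyclic butane with both amino groups and both methyl groups still on their carbons. To pay for the new bonds, C6-C7 drops to a single bond, and C8-C2 drops to a single bond as well. At the saddle point the reacting atoms form a ring of four atoms: C7, C6, C2 and C8.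

As someone who makes molecules, I want two things from such a result. How high is the climb from the open chain to this saddle point? And how does that figure differ once another method evaluates the energies on structures that were not reoptimised?

A word on conventions comes before any energy: the level is B3LYP-D3(BJ)/def2-SVP in the gas phase and the energies are given in electronic energy, unless something else is named; a barrier is counted from the minimum at the reactant end of the path. The saddle point and the minima on both sides were optimised at that level, and every other level is a single point on those structures.

For the ring closure the calculation gives a barrier of 80.0 kcal/mol in electronic energy above the minimum at the reactant end of the path at B3LYP-D3(BJ)/def2-SVP in the gas phase. The bicyclic product comes with a reaction energy of 40.3 kcal/mol in electronic energy between the minima at the two ends of the path at B3LYP-D3(BJ)/def2-SVP in the gas phase.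

Now the other levels, one name at a time. The closest relative by name returns a barrier of 80.8 kcal/mol in electronic energy above the minimum at the reactant end of the path at B3LYP/def2-SVP//B3LYP-D3(BJ)/def2-SVP in the gas phase. Set against the geometry's own level, in electronic energy in the gas phase, the change from B3LYP-D3(BJ)/def2-SVP to B3LYP/def2-SVP//B3LYP-D3(BJ)/def2-SVP moves the barrier, counted from the minimum at the reactant end of the path, by 0.8 kcal/mol, which counts as about the same. Its value for the two ends of the path is a reaction energy of 40.5 kcal/mol in electronic energy between the minima at the two ends of the path at B3LYP/def2-SVP//B3LYP-D3(BJ)/def2-SVP in the gas phase.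

Next in line, the single points yield a barrier of 77.3 kcal/mol in electronic energy above the minimum at the reactant end of the path at M06-2X/def2-TZVP//B3LYP-D3(BJ)/def2-SVP in the gas phase. Here, in electronic energy in the gas phase, the change from B3LYP-D3(BJ)/def2-SVP to M06-2X/def2-TZVP//B3LYP-D3(BJ)/def2-SVP lowers the barrier, counted from the minimum at the reactant end of the path, by 2.7 kcal/mol. The product is assigned a reaction energy of 32.0 kcal/mol in electronic energy between the minima at the two ends of the path at M06-2X/def2-TZVP//B3LYP-D3(BJ)/def2-SVP in the gas phase.

The remaining level has a barrier of 77.6 kcal/mol in electronic energy above the minimum at the reactant end of the path at ωB97M-V/def2-TZVP//B3LYP-D3(BJ)/def2-SVP in the gas phase. It comes with a reaction energy of 33.8 kcal/mol in electronic energy between the minima at the two ends of the path at ωB97M-V/def2-TZVP//B3LYP-D3(BJ)/def2-SVP in the gas phase. As for its shift, in electronic energy in the gas phase, the change from B3LYP-D3(BJ)/def2-SVP to ωB97M-V/def2-TZVP//B3LYP-D3(BJ)/def2-SVP lowers the barrier, counted from the minimum at the reactant end of the path, by 2.4 kcal/mol.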